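Three bonds change in `CCS[Si:3]C.CC[SiH3:7]>>CCS[Si@H:3](C)[SiH2:7]CC`: Si3-Si7 forms, Si3-H7 forms, and Si7-H7 breaks. The step drawn here, read from left to right, is an insertion of a silylene into the Si-H bond of a hydrosilane. The silylene in this step bears a group bonded through sulfur on its silicon.

Read the drawing with me. Si3 starts with two neighbours, the methyl carbon and the sulfur that carries an ethyl group. Si7 carries an ethyl group and three hydrogens, and H7 is one of those three. In the product, Si3 has four neighbours: that sulfur, that methyl carbon, Si7 and the former H7. Si7 keeps its ethyl group and two hydrogens.

Now you want a number for the barrier of this step. But what does that word mean? One saddle point can be quoted as several numbers, all of them correct. From where do you count? With which method? In which surroundings? Keep those questions open and take them one at a time.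

Before any energy, one convention: what follows is electronic energy at ωB97M-V/def2-TZVP on geometries from B3LYP-D3(BJ)/def2-SVP in the gas phase, with each barrier counted from the separated molecules, wherever nothing else is named. How high, then, is the saddle point? The calculation gives a barrier that comes to 6.9 kcal/mol above the separated molecules, in electronic energy at ωB97M-V/def2-TZVP//B3LYP-D3(BJ)/def2-SVP in the gas phase.

Is that the only way to count? The two partners can also sit together as a complex, and that minimum is a starting point of its own. Start there and you have a barrier that comes to 10.6 kcal/mol above the complex of the two partners, in electronic energy at ωB97M-V/def2-TZVP//B3LYP-D3(BJ)/def2-SVP in the gas phase. How far apart do the two zeros lie? Counted from the complex of the two partners the barrier in electronic energy at B3LYP-D3(BJ)/def2-SVP in the gas phase is 6.4 kcal/mol higher than counted from the separated molecules. Keep basis-set superposition in mind: with a double-zeta basis, partners that sit close use each other's basis functions, so the complex and the saddle point both come out a few kcal/mol too low relative to the separated molecules.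

Next, hold the geometries still and change the method. What do you get? The barrier in electronic energy above the separated molecules in the gas phase, always with the saddle point and the minima on both sides as optimised at B3LYP-D3(BJ)/def2-SVP, comes to 6.5 kcal/mol at B3LYP-D3(BJ)/def2-SVP, 16.0 kcal/mol at B3LYP/6-31G(d), 6.6 kcal/mol at M06-2X/def2-TZVP and 6.9 kcal/mol at ωB97M-V/def2-TZVP. Now take the method of the geometries as your yardstick. With B3LYP-D3(BJ)/def2-SVP as the reference, B3LYP/6-31G(d)//B3LYP-D3(BJ)/def2-SVP gives a barrier, counted from the separated molecules, that is 9.5 kcal/mol higher, in electronic energy in the gas phase. And the other comparison? With B3LYP-D3(BJ)/def2-SVP as the reference, M06-2X/def2-TZVP//B3LYP-D3(BJ)/def2-SVP moves the barrier, counted from the separated molecules, by no more than 0.1 kcal/mol, in electronic energy in the gas phase: the two values count as about the same.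

Last, what happens once a continuum surrounds the molecules? Going from the gas phase to a conductor-like polarizable continuum model of acetonitrile at B3LYP-D3(BJ)/def2-SVP, in electronic energy, moves the barrier, counted from the separated molecules, by 0.0 kcal/mol: the two values count as about the same. Try a second model: going from the gas phase to the SMD (solvation model based on density) continuum model of acetonitrile at B3LYP-D3(BJ)/def2-SVP, in electronic energy, moves the barrier, counted from the separated molecules, by 0.7 kcal/mol: the two values count as about the same. Then try a second solvent: going from the gas phase to a conductor-like polarizable continuum model of toluene at B3LYP-D3(BJ)/def2-SVP, in electronic energy, moves the barrier, counted from the separated molecules, by 0.0 kcal/mol: the two values count as about the same.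

Where does the step lead? It ends at `CC[SiH2:7][Si@@H:3](C)SCC`, with Si3 and Si7 joined. The step shows a reaction energy that comes to -33.0 kcal/mol between the minima at the two ends of the path, in electronic energy at B3LYP-D3(BJ)/def2-SVP in the gas phase. It carries a reaction energy that comes to -33.6 kcal/mol between the minima at the two ends of the path, in electronic energy at ωB97M-V/def2-TZVP//B3LYP-D3(BJ)/def2-SVP in the gas phase.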